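`C[CH2:8][OH:1].COC(C[C:2](C)=[O:4])OC>>C[CH:8]=[O:1].COC(C[C@H:2](C)[OH:4])OC`

`C[CH2:8][OH:1].COC(=O)OC[C:2](C)=[O:4]>>C[CH:8]=[O:1].COC(=O)OC[C@H:2](C)[OH:4]`

As drawn, from left to right, either reaction is an uncatalysed transfer of two hydrogens from an alcohol to a carbonyl group.

Both the dimethoxymethyl member and the methoxycarbonyloxy member start from the same alcohol, ethanol, and both partners have the same reacting core: a ketone whose carbonyl carbon C2 bears a methyl group and a methylene group, with O4 as the carbonyl oxygen. In ethanol, C8 is the carbon that carries the oxygen O1; H8 sits on C8 and H1 on O1. Two bonds break and two form. H8-C8 breaks and H8-C2 forms, which puts H8 on the ketone carbon. O1-H1 breaks and H1-O4 forms, which puts H1 on the ketone oxygen. C8-O1 rises to a double bond, and C2-O4 drops to a single bond.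

The one change is the group on the methylene carbon next to C2. In the dimethoxymethyl member, that group is a carbon bearing two methoxy groups. In the methoxycarbonyloxy member, it is an oxygen joined to a carbonyl carbon that carries a methoxy group. This group stands on the methylene carbon, one atom away from C2, and on none of the reacting atoms. Ethanol comes out as acetaldehyde in both members, and each ketone comes out as a secondary alcohol, with H8 and a hydroxyl group on C2.

For either member a barrier is the height above the separated molecules; all barriers here are electronic energies from one level, B3LYP-D3(BJ)/def2-SVP; at 1.0 kcal/mol or less a gap counts as too close to call; one set of geometries, from the gas phase, serves both media.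

In the gas phase, the dimethoxymethyl member has a barrier of 21.6 kcal/mol and the methoxycarbonyloxy member one of 20.1 kcal/mol; the gap is 1.5 kcal/mol, and the lower barrier is the methoxycarbonyloxy member's.

The barriers in a conductor-like polarizable continuum model of toluene are 22.9 kcal/mol for the dimethoxymethyl member and 21.4 kcal/mol for the methoxycarbonyloxy member: the methoxycarbonyloxy member has the lower barrier, by 1.5 kcal/mol.

From the gas phase to the conductor-like model of toluene the dimethoxymethyl member's barrier moves by +1.3 kcal/mol and the methoxycarbonyloxy member's by +1.3 kcal/mol; the gap, the methoxycarbonyloxy member's barrier less the dimethoxymethyl member's, stays at -1.5 kcal/mol: unchanged to the tenth.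

Among 257 counted pairs that 234 reactions of the class form, a single barrier moves by a median of 1.4 kcal/mol, the gap of a pair by a median of 0.2 kcal/mol, signs left aside; eight of ten gaps stay within 0.5 kcal/mol; the order that is called in the gas phase, in 139 pairs, stands in the conductor-like model of toluene in 124, is turned round in none and is too close to call in 15; this pair is one of those counted.

For a further pair of this class, the gap in the gas phase carries over to the conductor-like model of toluene as it is, within 0.5 kcal/mol in eight cases of ten; the barriers themselves move at least twice as far: 1.4 kcal/mol in the median against 0.2 kcal/mol; these numbers leave aside how near the continuum model comes to the truth.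

Here the gap moves by 0.0 kcal/mol, which is within the allowance of 0.5 kcal/mol; the methoxycarbonyloxy member has the lower barrier in the gas phase and in the conductor-like model of toluene alike: the order holds.

How often such an estimate holds was counted on some computed cases of the class; for further cases it may hold less often.

The gas-phase barriers are better taken from ωB97M-V/def2-TZVP, which on the same geometries gives 30.5 kcal/mol for the dimethoxymethyl member and 28.9 kcal/mol for the methoxycarbonyloxy member.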